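Start with the groups on the reacting atoms, as the step is drawn: `C[C:4](=O)[NH:6][N:8]=[C:9]=O>>C[C:4](=O)[N:8]1[C:9](=O)[NH:6]1`. By its class are meant the steps of two public data sets, computed anew, that share its pattern of bonds formed, broken and changed in order between the same elements. What do you see at C4? It is a carbonyl carbon: it carries a methyl group and a doubly bonded oxygen, and its third bond goes to N6. C4 with its methyl group and its oxygen makes up an acetyl group. And N6? It carries one hydrogen, the acetyl group and N8, so you are looking at two nitrogens bonded to each other. What sits on N8? It carries no hydrogen, and its other partner is C9, to which it is doubly bonded. C9 bears a doubly bonded oxygen as well, and N8, C9 and that oxygen make up an isocyanate group. The reactant, then, is an open chain with an acetyl group and an isocyanate group on the same nitrogen, N6.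

What has to change to reach the right-hand side? Go through the bonds. N6-C4 breaks, and the acetyl group parts from N6. C4-N8 forms, and the acetyl group is bound to the neighbouring nitrogen. N6-C9 forms. N8-C9 drops to a single bond. The bond between the two nitrogens stays in place, and so do the methyl group, the hydrogen on N6 and both carbonyl oxygens. What is new in the product, `C[C:4](=O)[N:8]1[C:9](=O)[NH:6]1`? A ring of three atoms, N6, N8 and C9, with C9 as a carbonyl carbon in the ring; N8 now bears the acetyl group. At the saddle point the reacting atoms form a ring of four atoms.

Counted from the minimum at the reactant end of the path: electronic energies, gas phase, geometries from B3LYP-D3(BJ)/def2-SVP throughout. Between M06-2X/def2-TZVP and ωB97M-V/def2-TZVP this step's barrier moves by -0.8 kcal/mol: from 59.4 kcal/mol to 58.6 kcal/mol. Of its class 101 steps are computed alike: for them that move has a median of -0.8 kcal/mol, and eight of ten lie between -1.9 kcal/mol and +0.4 kcal/mol: this step lies inside that span. A next step of this class computed alike: its barrier at M06-2X/def2-TZVP plus the class's median, give or take 1.2 kcal/mol, is what to expect at ωB97M-V/def2-TZVP: it held in eight of ten or more of these steps. On this step itself 59.4 kcal/mol with the median added gives 58.6 kcal/mol, 0.0 kcal/mol from the 58.6 kcal/mol at ωB97M-V/def2-TZVP: within that allowance; without the median added the miss is 0.8 kcal/mol; this step is itself among the 101 steps counted.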